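Let us put the reactant on the board and read it before we ask anything of it: `C/[C:4](O)=[C:7](/C)[CH:9](C)[OH:8]`. C4 carries a methyl group and a hydroxyl group and is doubly bonded to C7. C7 carries a methyl group of its own. Next to it sits C9, a saturated carbon with a methyl group, a hydrogen and a hydroxyl group whose oxygen we call O8. We have two hydroxyl groups in one molecule, on the two carbons attached to C7. Now the same molecule with other atoms marked: `C/[C:4]([OH:10])=[C:7](/C)[CH:9](C)O`. Here the oxygen on C4 is O10, its hydrogen is H10, and the hydrogen on C9 is H9.

From this one reactant we draw two channels. Channel 2 is `C/[C:4](O)=[C:7](/C)[CH:9](C)[OH:8]>>C[C:4](O)([OH:8])/[C:7](C)=[CH:9]/C`. C4-O8 forms and C9-O8 breaks, C4-C7 drops to a single bond, and C9-C7 rises to a double bond. In the product C4 bears two hydroxyl groups, and the product side is one molecule. The reacting atoms C4, C7, C9 and O8 form a ring of four atoms at the transition state.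

Channel 1 is `C/[C:4]([OH:10])=[C:7](/C)[CH:9](C)O>>C[C:4](=[O:10])/[C:7](C)=[C:9](\C)O.[H][H]`. H10-H9 forms, while C9-H9 and O10-H10 break. C4-C7 drops to a single bond, C9-C7 rises to a double bond, and C4-O10 rises to a double bond. In the product C4 carries a carbonyl oxygen and C9 keeps its hydroxyl group, and the product side holds two molecules, one of them molecular hydrogen. Here the reacting atoms form a ring of six atoms: C9, C7, C4, O10, H10 and H9.

What should we make of this fork from the structures alone? The forecaster reasoned that the four-atom ring of channel 2 would force O8 to bridge two carbons with poor orbital overlap. It reasoned that the stretching C9-O8 bond should bring charge separation. The forecaster argued that the product of channel 2 would lack the carbonyl group that should reward channel 1. For channel 1 the forecaster mistakenly expected that the geometry would hold the two departing hydrogens close; in the drawn reactant O10 and C9 lie on opposite sides of the double bond, which holds those hydrogens apart. The forecaster thought that the hydroxyl group on C9 would weaken the C9-H9 bond. The forecaster expected that channel 1 would have the clearly lower barrier.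

Barriers are counted from the reactant as the data set optimised it on its own; unless something else is named they are given in electronic energy, in the gas phase, at B3LYP-D3/TZVP. The energies are the RGD1 data set's own, at B3LYP-D3/TZVP; the set assigned each saddle point to its reaction with a trained classifier and reports no path followed from any of them at a DFT level; bond orders and charges are ours, at B3LYP-D3(BJ)/def2-SVP on the data set's geometries. The blind forecast that channel 1 would have the lower barrier does not hold: the barrier in electronic energy at B3LYP-D3/TZVP in the gas phase (above the reactant as the data set optimised it on its own) on channel 2, 50.4 kcal/mol, is lower than that on channel 1, 78.5 kcal/mol. On the size of the gap: the blind forecast of 13.0 kcal/mol for the gap by which channel 1 would lie below the other, both barriers taken in electronic energy at B3LYP-D3/TZVP in the gas phase (above the reactant as the data set optimised it on its own), came out 41.1 kcal/mol too large.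

We take the saddle points one at a time. To say how far a bond has come we need a measure: the bond orders are of Wiberg's kind, in the IAO basis, at B3LYP-D3(BJ)/def2-SVP on the data set's geometries. In the four-atom ring we find lengths of 2.31 Å for C4-O8 and 2.24 Å for C9-O8 at the transition state of channel 2. On average the two forming and breaking bonds stand at 47% of their change in bond order. Between the two bonds of that ring: C9-O8 is further along than C4-O8 at the transition state of channel 2. Taking the picture as a whole, the transition state of channel 2 is central.

Turning to channel 1, the six-atom ring has lengths of 1.22 Å for H10-H9 and 1.58 Å for C9-H9 and 1.15 Å for O10-H10 at the transition state of channel 1. On average the three forming and breaking bonds stand at 40% of their change in bond order. Bond by bond, at the transition state of channel 1, H10-H9 is less advanced than C9-H9, and at the transition state of channel 1, C9-H9 is further along than O10-H10. O10-H10 and H10-H9 are about equally far along at the transition state of channel 1. Taking this picture as a whole, the transition state of channel 1 is early.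

With both rings on the board, channel 2 has the lower barrier of the two channels told here. In numbers, the barrier in electronic energy at B3LYP-D3/TZVP in the gas phase (above the reactant as the data set optimised it on its own) of channel 2 lies 28.1 kcal/mol below that of channel 1. Do the two saddle points differ in how evenly the changes are shared? The synchronicity at the transition state of channel 1, 0.82, is larger than that at the transition state of channel 2, 0.60. There remain the two product sides, the single molecule `C/C=C(\C)C(C)(O)O` beside the pair of `CC(=O)/C(C)=C(\C)O` and molecular hydrogen. The reaction energy in electronic energy at B3LYP-D3/TZVP in the gas phase (between the molecules of the two sides, each as the data set optimised it on its own) on channel 2, -7.1 kcal/mol, is lower than that on channel 1, 11.6 kcal/mol.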